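On the azide `COC(=O)[N:9]=[N+:6]=[N-:4]`, a methoxycarbonyl group sits on N9, while N4 is the bare terminal nitrogen and N6 stands between them. On the alkyne `C[C:3]#[C:7]C=O`, C3 carries a methyl group and C7 carries an aldehyde group. The reaction as drawn is `COC(=O)[N:9]=[N+:6]=[N-:4].C[C:3]#[C:7]C=O>>COC(=O)[n:9]1[n:6][n:4][c:7](C=O)[c:3]1C`. N9-C3 forms and N4-C7 forms, and a five-membered ring closes.

The step drawn here, read from left to right, is a 1,3-dipolar cycloaddition of an azide to an alkyne.

How high a climb should this be? The forecaster reasoned that the methoxycarbonyl group would make the azide a poorer nucleophilic dipole. It expected the aldehyde group to leave the alkyne electron-poor as well. The forecaster judged this pairing an unfavorable electronic match, and it thought neither orbital interaction would be strong. The forecaster mistook N4 for the more nucleophilic end of the dipole, which in an azide is the substituted nitrogen, N9, and it pictured C7 as the more nucleophilic end of the alkyne. On that basis it argued that joining N4 and C7 would be somewhat mismatched, and it expected the barrier to sit a little above that of the alternative orientation.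

What should the new ring be worth in energy? The forecaster reasoned that trading the triple bond and the cumulated pi system of the azide for a triazole ring with two new sigma bonds would be strongly exothermic. It expected an electronic energy to make that release larger still.

Now the first question can be settled. The setting, unless another is named: electronic energy, ωB97M-V/def2-TZVP//B3LYP-D3(BJ)/def2-SVP, the gas phase, with a barrier measured from the separated molecules. The calculation finds a 20.0 kcal/mol barrier at ωB97M-V/def2-TZVP//B3LYP-D3(BJ)/def2-SVP in the gas phase, in electronic energy, above the separated molecules. The blind forecast of 26.0 kcal/mol for the barrier in electronic energy above the separated molecules at ωB97M-V/def2-TZVP//B3LYP-D3(BJ)/def2-SVP in the gas phase turned out 6.0 kcal/mol too high.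

Does that number stay put when the method changes? One set of structures, the saddle point and the minima on both sides as optimised at B3LYP-D3(BJ)/def2-SVP, gives a barrier in electronic energy above the separated molecules in the gas phase of 13.7 kcal/mol at B3LYP-D3(BJ)/def2-SVP, 18.6 kcal/mol at B3LYP/6-31G(d), 13.9 kcal/mol at PBE0-D3(BJ)/def2-SVP, 18.2 kcal/mol at ωB97X-D/def2-SVP and 20.0 kcal/mol at ωB97M-V/def2-TZVP. Three comparisons with the level of the geometries come next. First, set against B3LYP-D3(BJ)/def2-SVP, B3LYP/6-31G(d)//B3LYP-D3(BJ)/def2-SVP raises the barrier, counted from the separated molecules, by 4.9 kcal/mol; both barriers are in electronic energy in the gas phase. Second, set against B3LYP-D3(BJ)/def2-SVP, PBE0-D3(BJ)/def2-SVP//B3LYP-D3(BJ)/def2-SVP moves the barrier, counted from the separated molecules, by 0.2 kcal/mol: the two values count as about the same; both barriers are in electronic energy in the gas phase. Third, set against B3LYP-D3(BJ)/def2-SVP, ωB97X-D/def2-SVP//B3LYP-D3(BJ)/def2-SVP raises the barrier, counted from the separated molecules, by 4.5 kcal/mol; both barriers are in electronic energy in the gas phase.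

Where does the step lead? It leads to the triazole `COC(=O)[n:9]1[n:6][n:4][c:7](C=O)[c:3]1C`, whose ring holds N9, N6, N4, C7 and C3. The calculation reports a reaction energy of -70.7 kcal/mol at ωB97M-V/def2-TZVP//B3LYP-D3(BJ)/def2-SVP in the gas phase, in electronic energy, between the separate, relaxed molecules of the two sides. The blind forecast of -55.0 kcal/mol for the reaction energy in electronic energy between the separate, relaxed molecules of the two sides at ωB97M-V/def2-TZVP//B3LYP-D3(BJ)/def2-SVP in the gas phase turned out 15.7 kcal/mol too high. The path has a reaction energy of -64.8 kcal/mol at ωB97M-V/def2-TZVP//B3LYP-D3(BJ)/def2-SVP in the gas phase, in electronic energy, between the minima at the two ends of the path. The same path carries a reaction energy of -62.9 kcal/mol at B3LYP-D3(BJ)/def2-SVP in the gas phase, in electronic energy, between the minima at the two ends of the path.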